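The methylthio member: `COC(=O)[N-:8][N+:5](C)=[CH2:9].CS[C:2]#[CH:7]>>COC(=O)[N:8]1[N:5](C)[CH2:9][C:2](SC)=[CH:7]1`. The trifluoromethyl member: `COC(=O)[N-:8][N+:5](C)=[CH2:9].FC(F)(F)[C:2]#[CH:7]>>COC(=O)[N:8]1[N:5](C)[CH2:9][C:2](C(F)(F)F)=[CH:7]1`. The two reactions shown share their class: either one, taken from left to right as drawn, is a 1,3-dipolar cycloaddition of an azomethine imine to an alkyne.

The single change: the group on C2 is a methylthio group in the methylthio member and a trifluoromethyl group in the trifluoromethyl member. On the left-hand side of each reaction stand two molecules. One is the azomethine imine, with the methylene carbon C9 double-bonded to N5, which carries a methyl group and a positive formal charge; N5 is bonded to N8, which carries a negative formal charge and a methoxycarbonyl group. The other is the alkyne, with C2 triple-bonded to C7, and C7 a terminal carbon with one hydrogen. The right-hand side of each reaction is one molecule with a five-membered ring and no formal charges. Its ring runs N8, N5, C9, C2, C7 and back to N8. For both members, C9-C2 forms and N8-C7 forms. C9-N5 drops to a single bond, and C2-C7 drops to a double bond. The changed group stands directly on C2, an atom whose bonds change, on both sides: on the left-hand side on an alkyne carbon, on the right-hand side on the ring carbon double-bonded to C7.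

The reaction energies compared are electronic ones, for the gas phase; a reaction energy is, for both members, the difference between the separate, relaxed molecules of the two sides, left-hand side subtracted from right-hand side; which member has the lower, that is the more negative, reaction energy is said only for differences above 1.0 kcal/mol; the structures of reactants and products were optimised once, at B3LYP-D3(BJ)/def2-SVP, and both levels use them. The reaction energies at B3LYP-D3(BJ)/def2-SVP are -65.6 kcal/mol (the methylthio member) and -77.0 kcal/mol (the trifluoromethyl member): the trifluoromethyl member is lower in reaction energy by 11.4 kcal/mol. At B3LYP-D3(BJ)/def2-TZVP the methylthio member shows a reaction energy of -57.1 kcal/mol, the trifluoromethyl member one of -67.8 kcal/mol; the trifluoromethyl member's reaction energy is the lower of the two, by 10.7 kcal/mol. Run the trifluoromethyl member's reaction forwards and the methylthio member's backwards, on paper: the energy of that exchange is the trifluoromethyl member's reaction energy less the methylthio member's. From B3LYP-D3(BJ)/def2-SVP to B3LYP-D3(BJ)/def2-TZVP, +8.5 kcal/mol is the shift of the methylthio member's reaction energy and +9.2 kcal/mol that of the trifluoromethyl member's; that takes the difference from -11.4 kcal/mol to -10.7 kcal/mol: a change of 0.7 kcal/mol. Within the class (263 counted pairs from 257 reactions), 0.4 kcal/mol is the median size of a difference's change, 9.1 kcal/mol that of a reaction energy's shift; in eight pairs out of ten the change is 0.8 kcal/mol or less; ranking is possible at B3LYP-D3(BJ)/def2-SVP for 197 pairs: at B3LYP-D3(BJ)/def2-TZVP the ranking comes out the same in 189, opposite in none, too close to call in 8; this pair was itself counted for the class. For a pair of the class that was not counted, carry the difference at B3LYP-D3(BJ)/def2-SVP over unchanged; eight times out of ten the difference at B3LYP-D3(BJ)/def2-TZVP lies within 0.8 kcal/mol of that; of the 197 ranked pairs the ranking survives in 189; one reaction energy alone shifts by 9.1 kcal/mol in the median, at least double the 0.4 kcal/mol of a difference; whether either level is right in itself, these counts do not say. This pair: a change of 0.7 kcal/mol in the difference, within the 0.8 kcal/mol that covers eight pairs in ten; and the trifluoromethyl member keeps the lower reaction energy from B3LYP-D3(BJ)/def2-SVP to B3LYP-D3(BJ)/def2-TZVP.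

How often such an estimate holds was counted on some computed cases of the class; for further cases it may hold less often.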